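The bonds to be made and broken in this case are read from the labelled atoms of the reaction `COC(=O)[c:1]1c(=O)o[cH:2][cH:4][cH:7]1.C[Se][CH:6]=[CH2:9]>>COC(=O)[C@:1]12C(=O)O[C@H:2]([CH:4]=[CH:7]1)[CH2:9][C@@H:6]2[Se]C`. As drawn, from left to right, this step is a Diels-Alder reaction of a 2-pyrone with an alkene. Two bonds form, C1-C6 and C2-C9, each joining a carbon of one partner to a carbon of the other. Every connection present in the two reactants remains in the product between the same atoms, and what alters among these is the drawn bond order.

The cyclic partner is `COC(=O)[c:1]1[cH:7][cH:4][cH:2]oc1=O`, a six-membered unsaturated lactone whose ring holds one oxygen and five carbons, with a methyl ester group on the ring carbon next to the lactone carbonyl. The other partner is `[CH2:9]=[CH:6][Se]C`, in which selenium carries a vinyl group and a methyl group. The diene unit of the pyrone runs C1, C7, C4, C2, so the two ends of that unit, C1 and C2, are the atoms that take up new bonds. C6 and C9 are the two carbons of the alkene. C1 meets C6, the carbon bearing selenium, and C2 meets C9, the methylene end.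

Within the diene unit, C7-C4 rises to a double bond, C1-C7 drops to a single bond, and C4-C2 drops to a single bond. In the alkene, C6-C9 drops to a single bond.

The reacting atoms differ in what they carry. C1 holds the methyl ester group and the lactone carbonyl carbon, and it has no hydrogen. C2 has one hydrogen and is bonded to the ring oxygen. C7 and C4, the inner atoms of the diene unit, carry one hydrogen each. C6 carries one hydrogen and the methylseleno group, and C9 carries two hydrogens.

The product is `COC(=O)[C@:1]12[CH:7]=[CH:4][C@H:2]([CH2:9][C@@H:6]1[Se]C)OC2=O`, a bridged bicyclic lactone. C1 and C2 become its bridgeheads, linked by C7 and C4, by C6 and C9, and by the lactone carbonyl carbon and the ring oxygen. C1 now has four carbon neighbours, and C2 has oxygen, C4, C9 and its hydrogen. The configuration is drawn as defined at C1, C2 and C6.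

A path was followed from the saddle point of this step down to both ends, and the question is how far along that path the saddle point lies.

Energies are electronic, at B3LYP-D3(BJ)/def2-SVP in the gas phase, counted from the complex of the two partners; how far a bond has come means the share made of its change in Wiberg bond order between the path's two ends. The barrier comes to 22.7 kcal/mol, the reaction energy to -16.1 kcal/mol. The saddle point has C1-C6 at 2.59 Å (bond order 0.21) and C2-C9 at 1.95 Å (bond order 0.53). 38%: so far, on the mean, the two forming bonds have come at the saddle point; over 181 steps of the class, computed alike, the median is 40%, and the middle eight tenths run from 37% to 43%: this step lies at the lower edge of that span, within a point of its end. Of these steps the half with a reaction energy of -14.4 kcal/mol or under has its saddle points at a median of 40%, the other half at 41%: within a point of each other: in this class the two halves do not part; this step is of the more downhill half. From class to class: of the 167 classes computed alike, the third whose median reaction energies are the most downhill (-107.9 kcal/mol to -35.0 kcal/mol) has its classes' saddle points at a median of 26%, the middle third 39%, the third at the uphill end (-7.8 kcal/mol to +38.4 kcal/mol) 51%; this step's class, at -14.4 kcal/mol, is of the middle third; for related steps textbooks know this direction, the more downhill the earlier the saddle point, as the Hammond postulate. Eight of ten or more of the steps of this step's class keep within 3 points of its median; allow for as much on a next step of the class. With the geometries unchanged, a better level, ωB97M-V/def2-TZVP, gives this step a reaction energy of -23.3 kcal/mol. At ωB97M-V/def2-TZVP the median reaction energy for this step's class would be about -21 kcal/mol in place of -14.4 kcal/mol.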